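Question: for the rearrangement `[H]/[N:1]=[CH:3]/[C:8]1(C)C(O)N[C:9]1=O>>C[C:8]1=[CH:3][NH:1][C:9](=O)NC1O`, what would somebody forecast from the structures alone, what does the calculation give, and what became of each guess?

The forecaster could see the two drawn structures, the list of bonds that change, and the level and medium of the calculation. It saw no energy, no length and no bond order. The reactant `[H]/[N:1]=[CH:3]/[C:8]1(C)[C:9](=O)NC1O` holds a ring of four atoms in which the carbonyl carbon C9 is bonded to the quaternary carbon C8. C8 also bears a methyl group and the imine carbon C3, which is doubly bonded to N1. The product `C[C:8]1=[CH:3][NH:1][C:9](=O)NC1O` is a ring of six atoms. Between the two drawings N1-C9 forms and C9-C8 breaks. N1-C3 drops to a single bond, and C8-C3 rises to a double bond. The reacting atoms N1, C3, C8 and C9 make a ring of four atoms at the transition state.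

The forecaster reasoned that the carbonyl carbon would have to be partly bonded to both C8 and N1 while the double bond shifts. It judged this kind of shift to be electronically awkward, and it thought that the methyl-bearing carbon would offer little help. The forecaster expected the opening of the small ring and the new carbonyl group between two nitrogens to give a large driving force. That driving force should, to the forecaster, moderate the barrier but should leave it high. For the geometry, the forecaster expected the breaking bond to be stretched beyond a normal single bond. It expected the forming bond to sit at a like partial-bond distance, and it guessed that bond slightly shorter since bonds from nitrogen to carbon were thought to be intrinsically shorter. The forecaster pictured breaking and forming as both about equally advanced, and it concluded that the transition state would be central.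

Now the saddle point of the calculation. Its geometry has N1-C9 at 1.91 Å and C9-C8 at 2.15 Å at the transition state. A word on terms: by bond order is meant the Wiberg bond order in the IAO basis, by charge the IAO charge, at B3LYP-D3(BJ)/def2-SVP on the data set's geometries. The calculation gives an N1-C9 bond order of 0.44 at the transition state and a C9-C8 bond order of 0.36. The two bonds of the shifting double bond show a C8-C3 bond order of 1.21 and an N1-C3 bond order of 1.70. On how far each of the two main bonds has come: N1-C9 stands at 40% of its change in bond order, and C9-C8 stands at 59% of its change in bond order. For the pair, the two forming and breaking bonds have made 49% of their change in bond order on average. The calculation also gives a synchronicity of 0.81 at the transition state.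

Next the energies, for which the level is B3LYP-D3/TZVP in the gas phase and the energies are given in electronic energy, unless something else is named; a barrier is counted from the reactant as the data set optimised it on its own. The energies are the RGD1 data set's own, at B3LYP-D3/TZVP; the set assigned the saddle point to this reaction with a trained classifier and reports no path followed from it at a DFT level; bond orders and charges are ours, at B3LYP-D3(BJ)/def2-SVP on the data set's geometries. The calculation gives a 49.8 kcal/mol barrier in electronic energy at B3LYP-D3/TZVP in the gas phase (above the reactant as the data set optimised it on its own). Between reactant and product it gives a reaction energy of -27.7 kcal/mol in electronic energy at B3LYP-D3/TZVP in the gas phase (between the molecules of the two sides, each as the data set optimised it on its own). For the back reaction it gives a 77.4 kcal/mol reverse barrier in electronic energy at B3LYP-D3/TZVP in the gas phase (above the product as the data set optimised it on its own).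

The verdicts come guess by guess. On the forming bond, the blind forecast of 1.98 Å for N1-C9 at the transition state came out 0.07 Å too long, which counts as a hit. On the breaking bond, the forecast of 2.05 Å for C9-C8 came out 0.10 Å too short, which counts as a hit. On the look of the saddle point, the blind forecast that the transition state would be central holds: the transition state is central. On the height of the climb, the blind forecast of 33.0 kcal/mol for the barrier in electronic energy at B3LYP-D3/TZVP in the gas phase (above the reactant as the data set optimised it on its own) came out 16.8 kcal/mol too low.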